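Notes to self on the nitrogen shift in `[H]/N=C(/N=C\C)N(C)N`. Start with what the forecaster could see: the two drawn structures, the list of bonds that change, the level and the medium. What it lacked: any energy, any length, any bond order from the calculation.

The labelled reaction is `[H]/N=[C:9](/[N:6]=[CH:4]\C)[N:2](C)N>>C[CH:4]([N:6]=[C:9]=N)[N:2](C)N`. Reading it off the drawing: N2 is the nitrogen that carries a methyl group and an amino group. In the reactant it is bonded to C9, which also bears an imino group and is linked through N6 to C4. C4 carries a methyl group and one hydrogen. In the product `C[CH:4]([N:6]=[C:9]=N)[N:2](C)N` the nitrogen N2 has moved over. N2-C4 forms. N2-C9 breaks. C4-N6 drops to a single bond, and C9-N6 rises to a double bond. The reacting atoms N2, C9, N6 and C4 make up a ring of four atoms at the transition state.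

Now the forecast, kept brief. The forecaster reasoned that the lone pair on N2 would have to reach C4 from inside a tight ring while still partly bonded to C9. It expected poor overlap there, and it expected this to cost a lot of energy. The forecaster thought that two things would soften the cost. In the forecaster's view the amino and methyl groups should make N2 a fairly nucleophilic nitrogen, able to attack C4. It also expected the cumulated unit of the product to be stable, so that the step would not be costly overall. The forecaster argued that the methyl group on C4 would slightly get in the way and would slightly stabilise the developing character at that carbon. For the geometry, the forecaster pictured both partial bonds stretched to roughly the same degree. It expected the breaking bond to be the somewhat shorter one, because that bond would start short and the new bond at C4 would still be weak. The forecaster concluded that the transition state should lie midway between the two ends, that is, central.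

On to the calculation, geometry to begin with. At the reactant end, the optimised structure has N2-C9 measuring 1.38 Å at the reactant end of the path. At the other end I note N2-C4 measuring 1.45 Å at the product end of the path. The saddle point has N2-C4 measuring 1.97 Å at the transition state. The forecast of 1.95 Å for N2-C4 is 0.02 Å shorter than the calculated value and counts as a hit. The other bond of N2 in the four-atom ring appears with N2-C9 measuring 1.56 Å. On this bond, the forecast of 1.85 Å for N2-C9 is 0.29 Å longer than the calculated value.

Next question: how far have the bonds come at the saddle point? A convention for my later self: the bond orders are of Wiberg's kind, in the IAO basis and the charges are IAO charges, at B3LYP-D3(BJ)/def2-SVP. The computed structure shows an N2-C4 bond order of 0.47 at the transition state and an N2-C9 bond order of 0.82. The two bonds to N6 come with a C4-N6 bond order of 1.33 and a C9-N6 bond order of 1.31. In terms of progress, N2-C4 stands at 45% of its change in bond order, and N2-C9 stands at 29% of its change in bond order. On average the two forming and breaking bonds stand at 37% of their change in bond order. As to where the saddle point lies on the path, the blind forecast that the transition state would be central does not hold: this is an early transition state. For the sequence along the path, along the path N2-C4 changes before N2-C9. On the shape of the path, the path runs in two stages through a single transition state, with no minimum between them.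

Charges, each atom at both places. C4 carries 0.09 e on C4 at the reactant end of the path and 0.19 e on C4 at the transition state. N2 carries -0.11 e on N2 at the reactant end of the path and -0.07 e on N2 at the transition state.

Finally the energies. The convention, said once: barriers are counted from the minimum at the reactant end of the path; unless something else is named they are given in electronic energy, in the gas phase, at ωB97M-V/def2-TZVP//B3LYP-D3(BJ)/def2-SVP. The two ends of the path are connected by a 4.0 kcal/mol reaction energy in electronic energy between the minima at the two ends of the path at ωB97M-V/def2-TZVP//B3LYP-D3(BJ)/def2-SVP in the gas phase. How high is the climb? Two other levels go in as a check. One yields a barrier of 48.4 kcal/mol in electronic energy above the minimum at the reactant end of the path at B3LYP-D3(BJ)/def2-SVP in the gas phase. Another yields a barrier of 48.5 kcal/mol in electronic energy above the minimum at the reactant end of the path at M06-2X/def2-TZVP//B3LYP-D3(BJ)/def2-SVP in the gas phase. The reference number for these notes is a barrier of 47.1 kcal/mol in electronic energy above the minimum at the reactant end of the path at ωB97M-V/def2-TZVP//B3LYP-D3(BJ)/def2-SVP in the gas phase. The blind forecast of 40.0 kcal/mol for the barrier in electronic energy above the minimum at the reactant end of the path at ωB97M-V/def2-TZVP//B3LYP-D3(BJ)/def2-SVP in the gas phase lies 7.1 kcal/mol under the calculated value.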